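How high is the barrier of the step `COC(OC)[C:11]1=[CH:8][CH2:7][CH:4]=[CH:6][CH2:1]1>>COC(OC)[c:11]1[cH:8][cH:7][cH:4][cH:6][cH:1]1.[H][H]`, and how does its value depend on the way it is quoted? The dimethoxymethyl group sits on C11, a ring carbon drawn with a double bond to C8 and a single bond to C1. C1 and C7 are the two methylene carbons of the six-membered ring; C1 carries H1 and C7 carries H7. H7-H1 forms, while H7-C7 and C1-H1 break in the same step, and the ring ends as a benzene ring.

As drawn, from left to right, this step is a loss of dihydrogen from a cyclohexa-1,4-diene to an arene.

The forecaster reasoned that both hydrogens would leave in one cyclic movement of six electrons. The forecaster judged that the dimethoxymethyl group would change the barrier only slightly, and it assumed that the ring would behave as the parent diene. The forecaster reasoned that two strong carbon-hydrogen bonds would have to be substantially broken before the new hydrogen-hydrogen bond and the stabilisation of the ring were realised. For the overall balance, the forecaster expected the bonds lost and the gains to nearly cancel, and it expected the step to be slightly downhill in electronic energy.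

For the numbers, the level is ωB97M-V/def2-TZVP//B3LYP-D3(BJ)/def2-SVP in the gas phase and the energies are given in electronic energy, unless something else is named; a barrier is counted from the reactant at its lowest located minimum. The calculation gives a barrier in electronic energy above the reactant at its lowest located minimum at ωB97M-V/def2-TZVP//B3LYP-D3(BJ)/def2-SVP in the gas phase that comes to 49.9 kcal/mol. On the height of this climb, the blind forecast of 48.0 kcal/mol for the barrier in electronic energy above the reactant at its lowest located minimum at ωB97M-V/def2-TZVP//B3LYP-D3(BJ)/def2-SVP in the gas phase was 1.9 kcal/mol too low, which counts as a hit.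

The first correction brings a barrier in electronic energy with zero-point energy above the reactant at its lowest located minimum at ωB97M-V/def2-TZVP//B3LYP-D3(BJ)/def2-SVP in the gas phase that comes to 45.3 kcal/mol. The enthalpy of activation is the heat that the reactant must take up to reach the saddle point, made of the electronic term plus the zero-point and thermal terms. Next comes a barrier in enthalpy above the reactant at its lowest located minimum at ωB97M-V/def2-TZVP//B3LYP-D3(BJ)/def2-SVP in the gas phase that comes to 44.8 kcal/mol. Beyond it stands a barrier in free energy (harmonic, 1 atm) above the reactant at its lowest located minimum at ωB97M-V/def2-TZVP//B3LYP-D3(BJ)/def2-SVP in the gas phase that comes to 45.8 kcal/mol. Two choices remain, the treatment of the low modes and the standard state. Taking them in turn yields a barrier in free energy (low modes after Grimme, 1 atm) above the reactant at its lowest located minimum at ωB97M-V/def2-TZVP//B3LYP-D3(BJ)/def2-SVP in the gas phase that comes to 45.8 kcal/mol, a barrier in free energy (harmonic, 1 M) above the reactant at its lowest located minimum at ωB97M-V/def2-TZVP//B3LYP-D3(BJ)/def2-SVP in the gas phase that comes to 45.8 kcal/mol and a barrier in free energy (low modes after Grimme, 1 M) above the reactant at its lowest located minimum at ωB97M-V/def2-TZVP//B3LYP-D3(BJ)/def2-SVP in the gas phase that comes to 45.8 kcal/mol.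

Now the same geometries at other levels. Keeping the structures of the saddle point and of the minima on both sides as B3LYP-D3(BJ)/def2-SVP gave them, the barrier in electronic energy above the reactant at its lowest located minimum in the gas phase is 46.5 kcal/mol at B3LYP-D3(BJ)/def2-SVP, 51.9 kcal/mol at M06-2X/6-31G(d), 51.6 kcal/mol at ωB97X-D/6-311+G(d,p), 51.6 kcal/mol at ωB97X-D/def2-TZVP and 49.9 kcal/mol at ωB97M-V/def2-TZVP. Set against B3LYP-D3(BJ)/def2-SVP, M06-2X/6-31G(d)//B3LYP-D3(BJ)/def2-SVP raises the barrier, counted from the reactant at its lowest located minimum, by 5.4 kcal/mol, both in electronic energy in the gas phase. Set against B3LYP-D3(BJ)/def2-SVP, ωB97X-D/6-311+G(d,p)//B3LYP-D3(BJ)/def2-SVP raises the barrier, counted from the reactant at its lowest located minimum, by 5.1 kcal/mol, both in electronic energy in the gas phase, and set against B3LYP-D3(BJ)/def2-SVP, ωB97X-D/def2-TZVP//B3LYP-D3(BJ)/def2-SVP raises the barrier, counted from the reactant at its lowest located minimum, by 5.0 kcal/mol, both in electronic energy in the gas phase.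

Two solvents, each in two continuum models, come next. Going from the gas phase to a conductor-like polarizable continuum model of acetonitrile at B3LYP-D3(BJ)/def2-SVP, in electronic energy, moves the barrier, counted from the reactant at its lowest located minimum, by 0.3 kcal/mol, which counts as about the same, and going from the gas phase to the SMD (solvation model based on density) continuum model of acetonitrile at B3LYP-D3(BJ)/def2-SVP, in electronic energy, moves the barrier, counted from the reactant at its lowest located minimum, by 0.1 kcal/mol, which counts as about the same. Going from the gas phase to a conductor-like polarizable continuum model of toluene at B3LYP-D3(BJ)/def2-SVP, in electronic energy, moves the barrier, counted from the reactant at its lowest located minimum, by 0.1 kcal/mol, which counts as about the same, and going from the gas phase to the SMD (solvation model based on density) continuum model of toluene at B3LYP-D3(BJ)/def2-SVP, in electronic energy, moves the barrier, counted from the reactant at its lowest located minimum, by 0.2 kcal/mol, which counts as about the same.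

The step leads to the arene and dihydrogen. The calculation finds a reaction energy of -2.2 kcal/mol in electronic energy between the minima at the two ends of the path at B3LYP-D3(BJ)/def2-SVP in the gas phase, and beside it stands a reaction energy of 0.5 kcal/mol in electronic energy between the minima at the two ends of the path at ωB97M-V/def2-TZVP//B3LYP-D3(BJ)/def2-SVP in the gas phase. The remaining value is a reaction energy of 1.7 kcal/mol in electronic energy between the separate, relaxed molecules of the two sides at ωB97M-V/def2-TZVP//B3LYP-D3(BJ)/def2-SVP in the gas phase. The blind forecast of -3.0 kcal/mol for the reaction energy in electronic energy between the separate, relaxed molecules of the two sides at ωB97M-V/def2-TZVP//B3LYP-D3(BJ)/def2-SVP in the gas phase was 4.7 kcal/mol too low.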